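Notes on this step: start at the reactant end of the path, where no bond has started to change yet. The whole step as drawn: `CC(C)[C:8]1=[CH:3][C@H:2](C)[C:6](=[O:5])[CH2:7]1>>CC(C)[C:8](/[CH:3]=[CH:2]/C)=[CH2:7].[C-:6]#[O+:5]`. As drawn, from left to right, this step is a cheletropic loss of carbon monoxide from a cyclic ketone to a diene.

Now the reactant `CC(C)[C:8]1=[CH:3][C@H:2](C)[C:6](=[O:5])[CH2:7]1`, atom by atom. It is one neutral molecule with a five-membered ring: going round, C8, C3, C2, C6 and C7, and C7 closes back onto C8. C6 is the carbonyl carbon, double-bonded to O5, and its two ring neighbours are C2 and C7. C3 and C8 are the two carbons of the ring double bond. Going round the ring, C2 stands between the carbonyl carbon and the double bond on one side, and C7 does the same on the other.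

Next, what sits on these atoms. C2 carries a methyl group and one hydrogen, and it is the stereocentre of the molecule. C7 is a plain methylene with two hydrogens. C8 carries the isopropyl group and no hydrogen, and C3 carries one hydrogen. So the two ring atoms bonded to C6 are different as drawn: a methyl-bearing carbon at C2, and a methylene at C7 whose neighbour C8 has the isopropyl group.

One molecule goes in and two come out: `[CH2:7]=[C:8](/[CH:3]=[CH:2]/C)C(C)C` and `[C-:6]#[O+:5]`. Carbon monoxide contains just C6 and O5, drawn with a formal negative charge on C6 and a formal positive charge on O5. The open-chain diene has C7, C8, C3 and C2 as its four-carbon backbone. C7 is now a methylene end, the isopropyl group stays on C8, and C2 keeps its methyl group and one hydrogen but is no longer a stereocentre. The double bond at C2 is drawn trans.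

The bond changes, then. C2-C6 breaks and C7-C6 breaks, which are the two ring bonds at the carbonyl carbon, so the ring opens. C2-C3 rises to a double bond. C8-C7 rises to a double bond. C3-C8 drops to a single bond. C6-O5 is drawn double in the reactant and triple in carbon monoxide. These are the changes the path carries out between its two ends.

A bond's progress is the share made of its change in Wiberg bond order from end to end of the path; the energies, electronic, in the gas phase, at B3LYP-D3(BJ)/def2-SVP, count from the minimum at the reactant end of the path. 52.7 kcal/mol is the barrier, +28.3 kcal/mol the reaction energy. The saddle point has C2-C6 at 2.13 Å (bond order 0.40) and C7-C6 at 2.08 Å (bond order 0.43). There the two breaking bonds have come 57% of their way on the mean; in its class, 333 steps computed alike, the median is 58% and eight of ten lie between 56% and 60%: this step lies at the lower edge of that span, within a point of its end. Halved at the median of their reaction energies, +28.4 kcal/mol, these steps show a median of 57% at the saddle points of the less uphill half and of 58% in the other half: within a point of each other: in this class the two halves do not part; this step is of the less uphill half. Three classes, computed alike and ordered by their median reaction energies, each with that median and, behind it, the median of how far the bonds have come at its saddle points: a retro-Diels-Alder loss of dinitrogen from a 3,6-dihydropyridazine to a diene, 274 steps: -31.5 kcal/mol, 38%; a transfer of two hydrogens from formic acid to a carbonyl group, drawn as one step, 66 steps: -17.7 kcal/mol, 42%; this step's class, 333 steps: +28.4 kcal/mol, 58%. Eight of ten or more of the steps of this step's class keep within 2 points of its median; allow for as much on a next step of the class.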